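`CC(C)/[CH:8]=[S+:1]/[O-:2].Clc1cccc([CH:9]=[CH2:4])c1`

The ring in which the bonds change has five atoms: C8, S1, O2, C9 and C4. Drawn with labels on the reacting atoms, the reaction is `CC(C)/[CH:8]=[S+:1]/[O-:2].Clc1cccc([CH:9]=[CH2:4])c1>>CC(C)[C@H:8]1[S:1][O:2][C@H:9](c2cccc(Cl)c2)[CH2:4]1`. The step drawn here, read from left to right, is a 1,3-dipolar cycloaddition of a sulfine (a thiocarbonyl oxide) to an alkene. In the sulfine, C8 carries one hydrogen and the isopropyl group and is drawn double-bonded to S1; S1 carries the formal positive charge, and O2, bonded to S1 alone, carries the formal negative charge. In the alkene, C9 carries the chlorophenyl ring, with the chlorine meta to C9, and C4 is the methylene end of the double bond. Two bonds form, C8-C4 and O2-C9, and these close the ring. C8-S1 drops to a single bond. C4-C9 drops to a single bond. The drawn product is a saturated five-membered ring with sulfur and oxygen adjacent: S1 is bonded to C8 and O2, C9 is bonded to O2 and C4, and C4 is a methylene group between C8 and C9. The formal charges are gone, and C8 and C9 are stereocentres.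

Energies are given in electronic energy at B3LYP-D3(BJ)/def2-SVP in the gas phase, unless something else is named, and a barrier is counted from the complex of the two partners. This step's numbers are for its exo transition state, which lies above the endo one. By bond order is meant the Wiberg bond order in the IAO basis, by charge the IAO charge. The atoms to watch along the path are C8 with C4 and O2 with C9: 2% into the stretch of the path in which the bonds change, the electronic energy at B3LYP-D3(BJ)/def2-SVP in the gas phase stands at 9.2 kcal/mol above the complex of the two partners; C8-C4 is 2.67 Å long (bond order 0.07), O2-C9 is 2.72 Å long (0.05). Where does the transition state lie? The transition state comes at 40% of the stretch of the path in which the bonds change. How high does it stand? The calculation finds a barrier of 16.7 kcal/mol in electronic energy above the complex of the two partners at B3LYP-D3(BJ)/def2-SVP in the gas phase. The same transition state has a barrier of 24.7 kcal/mol in electronic energy above the complex of the two partners at ωB97M-V/def2-TZVP//B3LYP-D3(BJ)/def2-SVP in the gas phase.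

Do C8-C4 and O2-C9 change together, or one after the other? Along the path O2-C9 lags behind C8-C4. Along the path the bonds change in one stage. Which of the two new bonds has come further at the transition state? C8-C4 is further along than O2-C9 at the transition state. How far have the bond changes come there on average? Judged by how far the bond changes have come at the transition state, 35% on average (under 40% early, over 60% late), the transition state is early; the per cent of the stretch says where it lies on the way, which is another measure. Where does each new bond reach the midpoint of its change? C8-C4 reaches half of its change at 42% of the stretch of the path in which the bonds change, and O2-C9 reaches half of its change at 65% of that stretch.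

Turning again to C8-C4 and O2-C9, 50% into the stretch of the path in which the bonds change, the electronic energy at B3LYP-D3(BJ)/def2-SVP in the gas phase stands at 14.6 kcal/mol above the complex of the two partners; C8-C4 is 1.91 Å long (bond order 0.67), O2-C9 is 2.32 Å long (0.33). The point at 50% of that stretch is not the path's end: its energy stands 47.2 kcal/mol above the minimum at the product end of the path. The calculation gives a reaction energy of -32.6 kcal/mol in electronic energy between the minima at the two ends of the path at B3LYP-D3(BJ)/def2-SVP in the gas phase. The def2-SVP basis is too small for the bonds of oxidised sulfur. This step's reaction energy is better taken from ωB97M-V/def2-TZVP, which on the same geometries gives -27.4 kcal/mol.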